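The bonds to be made and broken carry atom labels in this reaction: `[H]/N=C(\C)[C:7](=[O:2])[C:6](C)([OH:4])[CH3:5]>>[H]/N=C(\C)[C:7]([OH:2])([CH3:5])[C:6](C)=[O:4]`. A class here gathers steps in which the same bonds change; in this step a carbon-carbon bond forms, a hydrogen-oxygen bond forms, a carbon-carbon bond breaks, a hydrogen-oxygen bond breaks, a carbon-oxygen single bond becomes a double bond and a carbon-oxygen double bond becomes a single bond; its fellow members are steps that start from one molecule, from two public data sets, recomputed here. Membership goes by the changing bonds and by which of them share an atom, not by what else the molecule bears; the largest member has 10 non-hydrogen atoms. C5-C7 forms and O2-H4 forms; C6-C5 breaks and O4-H4 breaks. C6-O4 rises to a double bond and C7-O2 drops to a single bond. Reactant and product are isomers, and neither carries a formal charge. The reactant holds three carbons in a row: an imine carbon, C7 and C6. The imine carbon bears a methyl group and a nitrogen with one hydrogen on it. C7 is a ketone carbon, with O2 as its carbonyl oxygen. C6 is a tertiary alcohol carbon: it bears the hydroxyl group made up of O4 and H4, and two methyl groups, of which the labelled one is C5. At the transition state C5, C6, O4, H4, O2 and C7 make up a ring of six atoms. The product carries a new ketone at C6, with O4 as its oxygen and one methyl group left on that carbon. C7 is a new tertiary alcohol carbon: it bears the hydroxyl group made up of O2 and the former H4, the methyl group C5, the imine carbon and C6. The imine now stands on an alcohol carbon and the ketone one atom along. Both barriers count from the minimum at the reactant end of the path, at B3LYP-D3(BJ)/def2-SVP in the gas phase, with geometries and harmonic frequencies of that level; in this class one molecule passes through the saddle point. Zero-point energy is what a molecule's vibrations keep at absolute zero; a barrier takes in its change from starting point to saddle point. This step's barrier: 41.8 kcal/mol in electronic energy, 39.5 kcal/mol with zero-point energy; the correction is -2.3 kcal/mol. Counted over 162 of the class's steps, the correction has a median of -3.3 kcal/mol; the middle four fifths reach from -4.6 kcal/mol to -2.2 kcal/mol; the step told here lies inside that range. On a further step of the class take 3.3 kcal/mol off the electronic barrier and keep a margin of 1.3 kcal/mol: that held in at least four of five counted steps. For this step the median correction gives 38.5 kcal/mol, the computed barrier 39.5 kcal/mol: a gap of 1.0 kcal/mol, inside the margin.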